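In the diene `CO[c:7]1[cH:1][cH:4]o[cH:2]1`, the five-membered ring carries a methoxy group on C7. The ring oxygen joins C2 and C4, the two ends of the diene. C2 stands directly next to C7, whereas C4 is separated from C7 by C1. The partner `CC(=O)OC[CH:5]=[O:9]` is an aldehyde: C5 holds a hydrogen and an acetoxymethyl group and is doubly bonded to O9.

Two orientations are open to this pair of molecules. In the meta orientation, C2-C5 and C4-O9 form, as in `CO[c:7]1[cH:1][cH:4]o[cH:2]1.CC(=O)OC[CH:5]=[O:9]>>CO[C:7]1=[CH:1][C@@H:4]2O[C@H:2]1[C@H:5](COC(C)=O)[O:9]2`. In the para orientation, C4-C5 and C2-O9 form, as in `CO[c:7]1[cH:1][cH:4]o[cH:2]1.CC(=O)OC[CH:5]=[O:9]>>CO[C:7]1=[CH:1][C@H:4]2O[C@@H:2]1[O:9][C@@H:5]2COC(C)=O`. Each orientation can be reached by an endo and by an exo path, the reference group being the acetoxymethyl group, and this gives four paths. On each of them, C5-O9 drops to a single bond and C7-C1 rises to a double bond. At each transition state the reacting atoms form a ring of six atoms.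

Three questions are open. Does the orientation separate the barriers? Does the endo or exo arrangement separate them? And at each transition state, which of the two new bonds has come further?

For the progress of these bonds, the bond orders are of Wiberg's kind, in the IAO basis, at B3LYP-D3(BJ)/def2-SVP. Take the endo meta path first. Its optimised saddle point has lengths of 1.83 Å for C2-C5 and 2.06 Å for C4-O9 at the transition state of the endo meta path. There, C2-C5 has made 66% of its change in bond order, and C4-O9 has made 37% of its change in bond order. The exo para path makes the opposite pair of bonds, and its structure has lengths of 1.86 Å for C4-C5 and 2.05 Å for C2-O9 at the transition state of the exo para path. In this structure, C4-C5 has made 64% of its change in bond order, and C2-O9 has made 38% of its change in bond order. Turning to the endo para path, the saddle point has lengths of 1.88 Å for C4-C5 and 2.09 Å for C2-O9 at the transition state of the endo para path. Here, C4-C5 has made 62% of its change in bond order, and C2-O9 has made 36% of its change in bond order. The exo meta path has lengths of 1.79 Å for C2-C5 and 2.09 Å for C4-O9 at the transition state of the exo meta path. At this point, C2-C5 has made 69% of its change in bond order, and C4-O9 has made 37% of its change in bond order.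

How high are the four saddle points? For the energies that now enter, the setting, unless another is named: electronic energy, ωB97M-V/def2-TZVP//B3LYP-D3(BJ)/def2-SVP, the gas phase, with a barrier measured from the separated molecules. Side by side, in rising order of the barrier in electronic energy above the separated molecules at ωB97M-V/def2-TZVP//B3LYP-D3(BJ)/def2-SVP in the gas phase: the exo meta path, 18.1 kcal/mol, and the endo meta path, 18.7 kcal/mol, about the same; the endo para path, 20.4 kcal/mol; the exo para path, 23.3 kcal/mol. The series shows a range of 5.2 kcal/mol between the lowest and the highest value of the barrier in electronic energy above the separated molecules at ωB97M-V/def2-TZVP//B3LYP-D3(BJ)/def2-SVP in the gas phase in the series.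

The two meta paths come first in this comparison: the barrier in electronic energy above the separated molecules at ωB97M-V/def2-TZVP//B3LYP-D3(BJ)/def2-SVP in the gas phase of the endo meta path and that of the exo meta path lie 0.6 kcal/mol apart, which counts as about the same. For this pair, the exo meta path and the endo meta path lie too close to name a winner. Within the exo pair, the barrier in electronic energy above the separated molecules at ωB97M-V/def2-TZVP//B3LYP-D3(BJ)/def2-SVP in the gas phase of the exo meta path lies 5.2 kcal/mol below that of the exo para path. Setting one orientation against the other across the arrangements, the barrier in electronic energy above the separated molecules at ωB97M-V/def2-TZVP//B3LYP-D3(BJ)/def2-SVP in the gas phase of the endo para path lies 2.3 kcal/mol above that of the exo meta path.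

What reaction energy does each path have? The endo meta path has a reaction energy of -7.1 kcal/mol in electronic energy between the separate, relaxed molecules of the two sides at ωB97M-V/def2-TZVP//B3LYP-D3(BJ)/def2-SVP in the gas phase on the endo meta path. The exo meta path shows a reaction energy of -6.6 kcal/mol in electronic energy between the separate, relaxed molecules of the two sides at ωB97M-V/def2-TZVP//B3LYP-D3(BJ)/def2-SVP in the gas phase on the exo meta path. The endo para path comes to a reaction energy of -6.4 kcal/mol in electronic energy between the separate, relaxed molecules of the two sides at ωB97M-V/def2-TZVP//B3LYP-D3(BJ)/def2-SVP in the gas phase on the endo para path. The exo para path has a reaction energy of -5.8 kcal/mol in electronic energy between the separate, relaxed molecules of the two sides at ωB97M-V/def2-TZVP//B3LYP-D3(BJ)/def2-SVP in the gas phase on the exo para path.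

There remains the question of the two new bonds at each saddle point. As for the place of these structures along the paths, the transition state is central in all four paths. In the meta orientation, at the transition state of the exo meta path, C4-O9 is less advanced than C2-C5, and at the transition state of the endo meta path, C4-O9 is less advanced than C2-C5. In the para orientation, at the transition state of the exo para path, C4-C5 is further along than C2-O9, and C4-C5 is further along than C2-O9 at the transition state of the endo para path.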